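The ring of atoms in which the bonds change is built from the two molecules of this reaction: `CC(C)/[CH:6]=[S+:9]/[O-:3].c1coc([CH:7]=[CH2:1])c1>>CC(C)[C@H:6]1[S:9][O:3][CH2:1][C@H:7]1c1ccco1`. The step drawn here, read from left to right, is a 1,3-dipolar cycloaddition of a sulfine (a thiocarbonyl oxide) to an alkene. This sulfine has two forms, and this step starts from the one with the larger group on carbon across from the oxygen; its barrier and reaction energy count from that form alone. At the saddle point the reacting atoms C6, S9, O3, C1 and C7 form a ring of five atoms, and the transition state is endo. The sulfine `CC(C)/[CH:6]=[S+:9]/[O-:3]` carries an isopropyl group and one hydrogen on C6, which is double-bonded to S9; S9 bears the formal positive charge and O3 the formal negative charge. The alkene `[CH2:1]=[CH:7]c1ccco1` is a vinylfuran: C7 holds one hydrogen and the furan ring, attached at a ring carbon next to the ring oxygen, and C1 is the methylene end of the double bond. Two bonds form, C6-C7 and O3-C1. C6-S9 drops to a single bond, and C7-C1 drops to a single bond. The product `CC(C)[C@H:6]1[S:9][O:3][CH2:1][C@H:7]1c1ccco1` has a new saturated ring in which sulfur and oxygen are neighbours, and it carries no formal charges; C6 and C7 are drawn as stereocentres, and C1 is now a methylene group bound to O3. Measured from the separated molecules, the two barriers share one level, B3LYP-D3(BJ)/def2-SVP in the gas phase, which also gave geometries and harmonic frequencies; in this class two molecules meet at the saddle point. The zero-point energy is the vibrational energy left at absolute zero; the saddle point's share less the starting point's is added to the electronic barrier. This step's barrier: 7.4 kcal/mol in electronic energy, 8.8 kcal/mol with zero-point energy; the correction is +1.4 kcal/mol. 491 of this class's steps give a median correction of +1.5 kcal/mol; their middle four fifths span +1.3 kcal/mol to +1.8 kcal/mol; the step told here lies inside that range. The rule to carry over: electronic barrier plus 1.5 kcal/mol gives the barrier with zero-point energy, within 0.3 kcal/mol for at least four in five counted steps. 7.4 kcal/mol plus 1.5 kcal/mol makes 8.9 kcal/mol; computed: 8.8 kcal/mol; the gap, 0.1 kcal/mol, lies inside the margin. A basis as small as def2-SVP describes oxidised sulfur poorly. On the same geometries the more reliable ωB97M-V/def2-TZVP gives this step an electronic barrier of 18.7 kcal/mol.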